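Let us begin with what the forecaster had in front of it: the drawn structures, the bonds that change, the level, the medium and the question asked, and no number from the calculation. You start from the same place, with this step: `CO/[CH:3]=[CH:6]\[CH:2]=[CH2:7].C[C:4]#[C:5]C#N>>CO[C@H:3]1[CH:6]=[CH:2][CH2:7][C:5](C#N)=[C:4]1C`. As drawn, from left to right, this step is a Diels-Alder reaction with an alkyne as the dienophile. Partner A is `[CH2:7]=[CH:2]/[CH:6]=[CH:3]\OC`, which bears C2, C3, C6 and C7, and partner B is `C[C:4]#[C:5]C#N`, which bears C4 and C5.

What can you read off the drawing? Partner A is a chain of four carbons, C3, C6, C2 and C7, with a methoxy group on C3. Partner B has a methyl group on C4 and a cyano group on C5. Two bonds form, C7-C5 and C3-C4, and the product has a six-membered ring made of C3, C6, C2, C7, C5 and C4. In that ring C2-C6 rises to a double bond, C7-C2 and C6-C3 drop to single bonds, and the triple bond C5-C4 becomes a double bond.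

What would somebody make of this from the drawing alone? The forecaster reasoned that the methoxy group on C3 would raise the electron density most at C7. It expected the cyano group on C5 to make C4 the most electrophilic carbon. The forecaster concluded that the drawn pairing of C7 with C5 and C3 with C4 would be the less complementary arrangement. It expected that mismatch to add to the barrier without a dramatic penalty, since the partners should still be biased toward one another. It expected extra cost from the methyl group on C4 sitting against C3.

And the lengths? The forecaster reasoned that C3-C4 should stay the longer contact because C3 would be the less nucleophilic end and C4 the harder carbon to reach. It expected C7-C5 to be the shorter of the two, since that bond would link the electron-rich end to the cyano-bearing carbon. The forecaster pictured both new bonds as midway formed, and it concluded that the transition state would be central.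

Now to the calculation. How high does the barrier come out? Unless something else is named, an energy here is an electronic energy at ωB97M-V/def2-TZVP on geometries from B3LYP-D3(BJ)/def2-SVP in the gas phase and a barrier is counted from the separated molecules. The path has a single stage. Look first at the spread over the methods, all on one set of geometries. On the geometries optimised at B3LYP-D3(BJ)/def2-SVP, the saddle point's and those of the minima on both sides, the barrier in electronic energy above the separated molecules in the gas phase comes to 20.1 kcal/mol at B3LYP-D3(BJ)/def2-SVP, 18.6 kcal/mol at PBE0-D3(BJ)/def2-SVP, 25.5 kcal/mol at ωB97X-D/6-311+G(d,p), 24.1 kcal/mol at ωB97X-D/def2-SVP and 25.3 kcal/mol at ωB97M-V/def2-TZVP. The blind forecast of 23.0 kcal/mol for the barrier in electronic energy above the separated molecules at ωB97M-V/def2-TZVP//B3LYP-D3(BJ)/def2-SVP in the gas phase came out 2.3 kcal/mol too low.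

What does the whole step release? The calculation arrives at a reaction energy of -59.6 kcal/mol at ωB97M-V/def2-TZVP//B3LYP-D3(BJ)/def2-SVP in the gas phase, in electronic energy, between the separate, relaxed molecules of the two sides.

Turn now to the transition state itself, and take C7-C5: the optimised structure has a C7-C5 distance of 2.35 Å at the transition state. The forecast of 2.16 Å for C7-C5 came out 0.19 Å too short. Next comes a C3-C4 distance of 2.22 Å. The forecast of 2.32 Å for C3-C4 came out 0.10 Å too long, which counts as a hit. The forecast that C7-C5 would be shorter than C3-C4 does not hold: the two distances come out in the opposite order. Set those two beside a C7-C5 distance of 1.51 Å at the product end of the path and a C3-C4 distance of 1.51 Å.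

What about the frontier orbitals of the separate partners? The gap from the HOMO of partner B to the LUMO of partner A at B3LYP-D3(BJ)/def2-SVP, 7.4 eV, is larger than the gap from the HOMO of partner A to the LUMO of partner B at B3LYP-D3(BJ)/def2-SVP, 4.3 eV. For the electrons along the path, one convention applies from here on: the bond orders are of Wiberg's kind, in the IAO basis and the charges are IAO charges, at B3LYP-D3(BJ)/def2-SVP. Which way does the charge go? Partner A has given up 0.18 e of charge at the transition state, and partner B has taken up 0.18 e of charge at the transition state.

What has happened inside each partner? In partner A the calculation has a C2-C6 bond order of 1.37 at the transition state, a C7-C2 bond order of 1.55 and a C6-C3 bond order of 1.41. In partner B you find a C5-C4 bond order of 2.28.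

And how far have the new bonds come? The computed structure carries a C7-C5 bond order of 0.27 and a C3-C4 bond order of 0.32. The two forming bonds have made 30% of their change in bond order on average, and the calculation assigns a synchronicity of 0.91 at the transition state. The blind forecast that the transition state would be central does not hold: the transition state is early.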